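How high is the barrier for losing dinitrogen from this bicyclic compound, and how far does the number differ from one level of theory to the next?

Look at the reactant, `C[C@@H]1C[C@:8]2(N(C)C)[N:9]=[N:6][C@H:5]1[N:3]=[N:1]2`, before any number. C8 carries the dimethylamino group and is bonded to N9, N1 and a methylene carbon. C5 carries a single hydrogen and is bonded to N6, N3 and the carbon that bears the methyl group. C8 and C5 are therefore bridgeheads, linked by three bridges of two atoms each: N9 with N6, N1 with N3, and the two carbons.

The step as drawn is `C[C@@H]1C[C@:8]2(N(C)C)[N:9]=[N:6][C@H:5]1[N:3]=[N:1]2>>C[C@@H]1C[C:8](N(C)C)=[N:9][N:6]=[CH:5]1.[N:3]#[N:1]`. As drawn, from left to right, this step is a retro-Diels-Alder loss of dinitrogen from the bridged adduct of an azine and an alkene or allene.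

Now read the two sides against each other. C8-N1 breaks and N3-C5 breaks, so N1 and N3 leave as dinitrogen, with N1-N3 rising to a triple bond. In what remains, C8-N9 rises to a double bond, C5-N6 rises to a double bond, and N6-N9 drops to a single bond. The ring left behind has six atoms and keeps the dimethylamino group and the methyl group.

The drawings stop there, and your questions remain open. How high is the saddle point, how much energy does the step release, and what does each level give for these two quantities?

The saddle point and the minima on both sides were optimised at B3LYP-D3(BJ)/def2-SVP, and every other level here is a single point on those geometries. For what comes next, energies are given in electronic energy at B3LYP-D3(BJ)/def2-SVP in the gas phase and a barrier is counted from the reactant at its lowest located minimum, unless something else is named.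

Start at the level of the geometries, where the calculation finds a barrier of 4.9 kcal/mol at B3LYP-D3(BJ)/def2-SVP in the gas phase, in electronic energy, above the reactant at its lowest located minimum. For the whole step it finds a reaction energy of -41.9 kcal/mol at B3LYP-D3(BJ)/def2-SVP in the gas phase, in electronic energy, between the separate, relaxed molecules of the two sides.

Now keep those structures and take one functional after another, one basis set after another. The next level is PBE0-D3(BJ)/def2-SVP. The saddle point now stands at a barrier of 7.5 kcal/mol at PBE0-D3(BJ)/def2-SVP//B3LYP-D3(BJ)/def2-SVP in the gas phase, in electronic energy, above the reactant at its lowest located minimum. The whole step comes to a reaction energy of -34.6 kcal/mol at PBE0-D3(BJ)/def2-SVP//B3LYP-D3(BJ)/def2-SVP in the gas phase, in electronic energy, between the separate, relaxed molecules of the two sides. With B3LYP-D3(BJ)/def2-SVP as the reference, PBE0-D3(BJ)/def2-SVP//B3LYP-D3(BJ)/def2-SVP gives a barrier, counted from the reactant at its lowest located minimum, that is 2.6 kcal/mol higher, in electronic energy in the gas phase.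

What does a change of basis set give with the same functional? The calculation at PBE0-D3(BJ)/def2-TZVP yields a barrier of 7.4 kcal/mol at PBE0-D3(BJ)/def2-TZVP//B3LYP-D3(BJ)/def2-SVP in the gas phase, in electronic energy, above the reactant at its lowest located minimum. For the whole step there is a reaction energy of -37.2 kcal/mol at PBE0-D3(BJ)/def2-TZVP//B3LYP-D3(BJ)/def2-SVP in the gas phase, in electronic energy, between the separate, relaxed molecules of the two sides. With B3LYP-D3(BJ)/def2-SVP as the reference, PBE0-D3(BJ)/def2-TZVP//B3LYP-D3(BJ)/def2-SVP gives a barrier, counted from the reactant at its lowest located minimum, that is 2.5 kcal/mol higher, in electronic energy in the gas phase.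

The remaining functional comes with two basis sets. Take ωB97X-D/6-311+G(d,p) to begin with, which yields a barrier of 8.4 kcal/mol at ωB97X-D/6-311+G(d,p)//B3LYP-D3(BJ)/def2-SVP in the gas phase, in electronic energy, above the reactant at its lowest located minimum. The products stand at a reaction energy of -42.7 kcal/mol at ωB97X-D/6-311+G(d,p)//B3LYP-D3(BJ)/def2-SVP in the gas phase, in electronic energy, between the separate, relaxed molecules of the two sides. With B3LYP-D3(BJ)/def2-SVP as the reference, ωB97X-D/6-311+G(d,p)//B3LYP-D3(BJ)/def2-SVP gives a barrier, counted from the reactant at its lowest located minimum, that is 3.5 kcal/mol higher, in electronic energy in the gas phase.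

That leaves ωB97X-D/def2-TZVP, with a barrier of 8.3 kcal/mol at ωB97X-D/def2-TZVP//B3LYP-D3(BJ)/def2-SVP in the gas phase, in electronic energy, above the reactant at its lowest located minimum. The products here stand at a reaction energy of -44.6 kcal/mol at ωB97X-D/def2-TZVP//B3LYP-D3(BJ)/def2-SVP in the gas phase, in electronic energy, between the separate, relaxed molecules of the two sides. With B3LYP-D3(BJ)/def2-SVP as the reference, ωB97X-D/def2-TZVP//B3LYP-D3(BJ)/def2-SVP gives a barrier, counted from the reactant at its lowest located minimum, that is 3.4 kcal/mol higher, in electronic energy in the gas phase.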